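Start at the reactant end of the path, before any bond has started to change, with one ring molecule and nothing beside it. The step as drawn is `O=[S@:4]1[CH2:9][CH:5]=[CH:3][C@H:8](C(F)F)[O:2]1>>O=[S:4]=[O:2].FC(F)/[CH:8]=[CH:3]/[CH:5]=[CH2:9]`. As drawn, from left to right, this step is a retro-hetero-Diels-Alder loss of sulfur dioxide from a sultine to a diene.

Walk round the ring of the starting material. It has six atoms: S4, C9, C5, C3, C8 and O2, in that order, with O2 closing back onto S4. S4 is the sulfur, and it carries a second oxygen, doubly bonded and outside the ring. That oxygen has no label and stays on S4 at both ends of the step. C9 is a methylene carbon, with two hydrogens and no other group. C5 and C3 each carry one hydrogen, and the one double bond of the ring lies between them. C8 is the substituted carbon: it carries one hydrogen and a difluoromethyl group, and it is bonded to O2. S4 and C8 are both drawn with a defined configuration. The difluoromethyl group thus stands directly on one of the two carbons that part from the sulfur unit, and one atom away from O2. The other such carbon, C9, bears hydrogen alone.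

Now the changes. Two bonds break, and both are ring bonds: C9-S4 breaks and C8-O2 breaks. The ring is opened at two places, and S4 leaves with both its oxygens, O2 and the unlabelled one. These three atoms go off as sulfur dioxide, in which O2-S4 rises to a double bond. The four carbons stay joined as a chain: C9, C5, C3, C8. In that chain C9-C5 rises to a double bond, C3-C8 rises to a double bond, and C5-C3 drops to a single bond. The diene has a methylene end at C9. Its other end is C8, with its hydrogen and its difluoromethyl group, and the drawing has that group trans to C5 across C3-C8.

At the saddle point the reacting atoms form a ring of six atoms, and the shape is exo. What remains to ask is how far the two breaking bonds have come there, and where this step stands among others of its class.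

How far a bond has come means the share that it has made of its change in Wiberg bond order between the path's two ends; energies are electronic, at B3LYP-D3(BJ)/def2-SVP, in the gas phase, counted from the minimum at the reactant end of the path. 21.5 kcal/mol up to the saddle point, +9.8 kcal/mol from end to end of the path. The saddle point has C9-S4 at 2.30 Å (bond order 0.42) and C8-O2 at 1.94 Å (bond order 0.41). The 276 steps of its class, computed alike, have a median of 55% for how far the two breaking bonds have come at the saddle point, and eight of ten lie between 53% and 57%; here it is 55% on the mean: this step lies inside that span. Halved at the median of their reaction energies, +7.3 kcal/mol, these steps show a median of 54% at the saddle points of the less uphill half and of 56% in the other half: in this class the bonds have come less far at the saddle points of the less uphill steps; this step is of the more uphill half. Three classes, computed alike and ordered by their median reaction energies, each with that median and, behind it, the median of how far the bonds have come at its saddle points: a Diels-Alder reaction, 3,936 steps: -35.1 kcal/mol, 35%; a 1,3-dipolar cycloaddition of a nitrone to a nitrile, 68 steps: -16.6 kcal/mol, 40%; this step's class, 276 steps: +7.3 kcal/mol, 55%. In this step's class the bonds have come within 2 points of the class's median in eight of ten or more of the steps: so much to allow for on a next step of the class; less far the less uphill that next step is.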